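`[Pd+:5]([c:4]1c2c(ccc1)cc(nc2)Nc1cnc(c(n1)O[C@@H]1C[NH:6]CCC1)C#N)(<-[OH:1][B-:8]([c:7]1cccs1)(O)[OH:2])<-[P:3](C)(C)C>>[Pd:5]([c:7]1sccc1)(<-[OH:1][B:8](O)[OH:2])([c:4]1c2c(cc(Nc3nc(O[C@@H]4C[NH:6]CCC4)c(nc3)C#N)nc2)ccc1)<-[P:3](C)(C)C`

From the nitrile end, a pyrazine ring carries an oxygen link to a piperidine ring, whose nitrogen holds H6, and an amino link to an isoquinoline, whose carbon C4 is bonded to Pd5. Pd5 also holds P3 and, through a dative bond, O1; P3 belongs to trimethylphosphine. O1 sits on B8, which also holds O2, a further hydroxyl group and C7 of a thiophene ring. The step is the transmetalation of an aryl boronate to palladium. C7 leaves B8 for Pd5. The drawing leaves it out, but C7 bridges B8 and Pd5 from the start. Both energies and geometries come from the neural network potential OrbMol v2.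

The forecaster, seeing only the drawing, read the start as an ion-pair-like complex, with a cationic metal and an anionic boron held together in the gas phase and with Pd5, O1, B8 and C7 closing a ring. The forecaster reasoned that the electron-rich thienyl ring and its polarised carbon-boron bond would let C7 slide readily onto the electrophilic metal, with little reorganisation needed, and judged the barrier modest, below that of a simple phenyl group. The main cost, in this thinking, was stretching C7-B8 while the ring π system tipped towards Pd5. The saddle point was placed early to mid-way, with the forming bond still longer than its final length and the breaking bond only partly stretched. The product, with its charge separation gone and a strong metal-carbon bond made, was judged clearly downhill, although O1 would become a weak donor opposite the aryl group C4 and the carbon-boron bond would be lost. Hydrogen bonding, the forecaster thought, might recover a little of this.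

The zero is the starting minimum, in gas-phase electronic energy. The computation shows a saddle point 12.7 kcal/mol above the start. The path was followed from a single starting conformer. Against the forecast, for the barrier the forecast was 9.0 kcal/mol, 3.7 kcal/mol too low. The end lies 2.2 kcal/mol below the start, and the final form faces a return barrier of 14.9 kcal/mol. For the end minus the start the forecast came to -14.0 kcal/mol, 11.8 kcal/mol too low. The potential stands in for ωB97M-V in def2-TZVPD.

The exchanged bonds come next in the geometry. Pd5-C7 is 2.37 Å in the starting form, 2.15 Å at the top of the barrier and 2.06 Å in the final form. For the forming bond at the transition state the guess stood at 2.20 Å, 0.05 Å too long. C7-B8 is 1.65 Å in the starting form and 2.02 Å at the top of the barrier. The guess for the breaking bond at the saddle point, 1.90 Å, was 0.12 Å too short. Around Pd5, C7 faces P3 and O1 faces C4 at the top of the barrier. In the starting form the angle C4-Pd5-C7 is 107°, at the top of the barrier 94°, in the final form 88°. Pd5-C4 stays at 1.98 Å throughout, and Pd5-O1 is 2.13 Å in the starting form and 2.16 Å at the top of the barrier. The boron centre follows in turn: B8-O1 runs from 1.54 Å in the starting form to 1.47 Å at the top of the barrier and to 1.39 Å in the final form. The total of the angles between the oxygens at B8 goes from 331° in the starting form to 344° at the top of the barrier and to 360° in the final form. The last pair joins the piperidine ring to the boron group. The distance H6···O2 passes from 2.3 Å in the starting form to 4.1 Å at the top of the barrier and to 5.8 Å in the final form. This is a single step of the cycle, from a complex taken as formed.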